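I have two bonds to deal with in `C[CH2:6][C:5]Cl>>C/[CH:6]=[CH:5]/Cl`: H6-C5 forms and H6-C6 breaks. The step drawn here, read from left to right, is a 1,2-shift of hydrogen in a singlet carbene. I write the two ends plainly as `CC[C]Cl` and `C/C=C/Cl`. Both sides carry the same atoms. No partner comes in and nothing leaves.

I read the left side atom by atom. C5 carries the chlorine and C6, and those are its two neighbours. C6 carries the methyl group, H6 and one other hydrogen. I read the right side the same way. C5 now carries the chlorine, C6 and the former H6. C6 carries the methyl group and one hydrogen. C6-C5 rises to a double bond. The chlorine stays on C5 and the methyl group stays on C6. The carbon skeleton stays as drawn: the methyl carbon, C6 and C5 form the same chain of three on both sides. So the one atom that changes its partner is H6, and it moves between two neighbouring carbons. I commit to this reading and move on to the path.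

Before I touch a number I fix my terms. Energies are given in electronic energy at B3LYP-D3(BJ)/def2-SVP in the gas phase, unless something else is named, and a barrier is counted from the minimum at the reactant end of the path. For the bonds, by bond order is meant the Wiberg bond order in the IAO basis. I follow H6 between C6 and C5. The two bonds to watch are H6-C5 and H6-C6. At 1% of the stretch of the path in which the bonds change the electronic energy at B3LYP-D3(BJ)/def2-SVP in the gas phase is 1.9 kcal/mol above the minimum at the reactant end of the path, with H6-C5 at 1.84 Å (bond order 0.10), H6-C6 at 1.13 Å (0.82). The path has a single stage.

I need the height of the pass next. How high is the barrier? The calculation gives a barrier of 9.4 kcal/mol in electronic energy above the minimum at the reactant end of the path at B3LYP-D3(BJ)/def2-SVP in the gas phase. Beside it stands a barrier of 8.7 kcal/mol in electronic energy above the minimum at the reactant end of the path at ωB97M-V/def2-TZVP//B3LYP-D3(BJ)/def2-SVP in the gas phase.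

Where does the transition state lie on the stretch in which the bonds change? The transition state comes at 52% of the stretch of the path in which the bonds change. What do H6-C5 and H6-C6 look like at that point? At 52% of the stretch of the path in which the bonds change the electronic energy at B3LYP-D3(BJ)/def2-SVP in the gas phase is 9.4 kcal/mol above the minimum at the reactant end of the path, with H6-C5 at 1.32 Å (bond order 0.45), H6-C6 at 1.30 Å (0.46). Judged by how far the bond changes have come, the transition state is central.

I keep going along the path. H6 is still my atom to watch. I check H6-C5 and H6-C6 once more. At 78% of the stretch of the path in which the bonds change the electronic energy at B3LYP-D3(BJ)/def2-SVP in the gas phase is 0.7 kcal/mol below the minimum at the reactant end of the path, with H6-C5 at 1.18 Å (bond order 0.77), H6-C6 at 1.56 Å (0.16). The point at 78% of that stretch is not the path's end: its energy stands 60.7 kcal/mol above the minimum at the product end of the path. The calculation finds a -61.4 kcal/mol reaction energy in electronic energy between the minima at the two ends of the path at B3LYP-D3(BJ)/def2-SVP in the gas phase.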